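The bonds to be made and broken in `C[Si:9](C)(C)[C@@H:2]1[CH:7]=[CH:5][CH:3]=[C:6]1Cl>>C[Si:9](C)(C)[C@H:7]1[CH:2]=[C:6](Cl)[CH:3]=[CH:5]1` are two bonds at silicon: Si9-C7 forms and Si9-C2 breaks. Si9 carries three methyl groups, so a trimethylsilyl group changes its place on a carbon ring and the ring stays intact. The ring as drawn has five members: C2, C7, C5, C3 and C6. In the reactant C2 is the saturated ring carbon: it bears a hydrogen and the silyl group, and its ring neighbours are C7 and C6. The chlorine stands on C6. The two ring double bonds are C7-C5 and C3-C6, linked by the single bond C5-C3. C7 is a direct ring neighbour of C2, so silicon ends on the carbon next to the one it leaves. C7 can take on silicon by giving up its double bond, and C2 can release silicon by taking up a new double bond. So C7-C5 drops to a single bond and C2-C6 rises to a double bond. Two of the remaining ring bonds answer in the same step: C5-C3 rises to a double bond and C3-C6 drops to a single bond. In the product C7 is the saturated ring carbon, bearing a hydrogen and the silyl group, while C2 keeps its hydrogen and is doubly bonded to C6. In the reactant the chlorine-bearing carbon is bonded directly to the silicon-bearing carbon, whereas in the product C2 stands between them. How high is the saddle point that separates these two structures?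

Each number in a solvent rests on single points at the gas-phase geometries, in electronic energy at B3LYP-D3(BJ)/def2-SVP, and is set against the gas phase; the barrier is counted from the minimum at the reactant end of the path; up to 0.5 kcal/mol counts as about the same. The calculation gives this silyl shift a barrier of 15.9 kcal/mol in the gas phase. In the conductor-like model acetonitrile lowers the barrier by 0.8 kcal/mol and toluene lowers it by 0.4 kcal/mol: the second counts as about the same as in the gas phase. In SMD acetonitrile lowers the barrier by 1.0 kcal/mol and toluene lowers it by 0.5 kcal/mol: the second counts as about the same as in the gas phase. The conductor-like model and SMD lie within 0.5 kcal/mol of each other in the barrier, for each solvent. C6 keeps its chlorine through the step, and all three methyl groups stay on Si9. The charges are IAO charges. The labelled atoms are the silicon Si9 and the five ring carbons C2, C7, C5, C3 and C6, and at them Si9-C7 forms, Si9-C2 breaks, C2-C6 and C5-C3 rise to double bonds, and C7-C5 and C3-C6 drop to single bonds. Signs aside, the labelled atoms bear about as much charge at the transition state as at the reactant end of the path. Take 100 steps computed alike whose labelled atoms bear about as much charge, signs aside, at the transition state: acetonitrile in the conductor-like model lowers the barrier in 51 of them, leaves it about the same in 33 and raises it in 16; this step is among the 51 with the lower barrier; in SMD acetonitrile lowers this step's barrier.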